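`C/[CH:4]=[CH:3]\N[C:2](N)(O)[CH:1]=O`

Two bonds have to be made here, C2-C3 and C1-C4, and one has to be given up, C2-C1. The starting material is `C/[CH:4]=[CH:3]\N[C:2](N)(O)[CH:1]=O`. In it C2 carries an amino group, a hydroxyl group, the aldehyde carbon C1 and the nitrogen that links it to the alkene carbon C3. The other alkene carbon, C4, bears the methyl group.

In the product `C[CH:4]([CH:1]=O)[CH:3]1N[C:2]1(N)O` the aldehyde group has left C2 and now stands on C4, while C2 is joined to C3. With the linking nitrogen already attached to both carbons, a three-membered ring of C2, C3 and nitrogen closes. C3-C4 drops to a single bond. So the formyl group migrates across the alkene while its old carbon takes the near end of that alkene.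

At the saddle point the reacting atoms C1, C2, C3 and C4 form a ring of four atoms. All structures along the path, the saddle point and the minima on either side of it, were optimised at B3LYP-D3(BJ)/def2-SVP; the other levels are single points on those structures.

What does a synthetic chemist want to ask of such a step? How high is the barrier for trading one carbon-carbon bond for two through this four-atom ring? And how does that number read when another level evaluates the same structures?

A word on conventions comes before any energy: what follows is electronic energy at B3LYP-D3(BJ)/def2-SVP in the gas phase wherever nothing else is named, with each barrier counted from the minimum at the reactant end of the path.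

For the climb to the saddle point, with the saddle point and the minima on both sides kept as optimised at B3LYP-D3(BJ)/def2-SVP, the barrier in electronic energy above the minimum at the reactant end of the path in the gas phase comes to 69.7 kcal/mol at B3LYP-D3(BJ)/def2-SVP, 71.7 kcal/mol at B3LYP/def2-SVP and 65.9 kcal/mol at ωB97M-V/def2-TZVP.

The product side is the next question. At the geometry's own level the calculation gives a reaction energy of 14.9 kcal/mol in electronic energy between the minima at the two ends of the path at B3LYP-D3(BJ)/def2-SVP in the gas phase. With the dispersion term left out, the result is a reaction energy of 16.5 kcal/mol in electronic energy between the minima at the two ends of the path at B3LYP/def2-SVP//B3LYP-D3(BJ)/def2-SVP in the gas phase. The third level returns a reaction energy of 10.5 kcal/mol in electronic energy between the minima at the two ends of the path at ωB97M-V/def2-TZVP//B3LYP-D3(BJ)/def2-SVP in the gas phase.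

Now the shifts in the barrier against the geometry's own level. On the dispersion term, at B3LYP-D3(BJ)/def2-SVP, in electronic energy, the D3(BJ) dispersion term lowers the barrier, counted from the minimum at the reactant end of the path, by 2.0 kcal/mol. As for the third level, set against B3LYP-D3(BJ)/def2-SVP, ωB97M-V/def2-TZVP//B3LYP-D3(BJ)/def2-SVP lowers the barrier, counted from the minimum at the reactant end of the path, by 3.9 kcal/mol, both in electronic energy in the gas phase.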